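Which bonds change in `C[C:5](C)=[N+:7]=[N-:3].c1cc(C[C:4]#[CH:9])co1>>C[C:5]1(C)[N:7]=[N:3][C:4](Cc2ccoc2)=[CH:9]1`, and what barrier does the calculation give for this step? The bonds to be made are C5-C9 and N3-C4, and none is drawn as breaking. As drawn, from left to right, this step is a 1,3-dipolar cycloaddition of a diazo compound to an alkyne. The diazo compound `C[C:5](C)=[N+:7]=[N-:3]` carries two methyl groups on C5, which is joined by a double bond to N7; N7 bears the formal positive charge and N3, at the end of the chain, the formal negative charge. The alkyne `[CH:9]#[C:4]Cc1ccoc1` has its triple bond between C4 and C9: C9 is the terminal carbon and bears one hydrogen, while C4 bears a methylene group that links it to a carbon of a furan ring, one carbon away from the ring oxygen. C5-N7 drops to a single bond, and C9-C4 drops to a double bond. The product `C[C:5]1(C)[CH:9]=[C:4](Cc2ccoc2)[N:3]=[N:7]1` has a ring of C5, C9, C4, N3 and N7, bears no formal charges, and has a double bond between N7 and N3. Every structure stays as optimised in the gas phase; a solvent model changes the energy alone; as its zero a barrier has the separated molecules; all barriers rest on electronic energies from B3LYP-D3(BJ)/def2-SVP. This step has a barrier of 9.0 kcal/mol in the gas phase and one of 9.7 kcal/mol in a conductor-like polarizable continuum model of toluene: the change of medium shifts the barrier by +0.7 kcal/mol. In the class as counted, 739 steps, eight of ten shifts lie from +0.1 kcal/mol to +1.7 kcal/mol, around a median of +1.0 kcal/mol; this step, itself counted, lies within that span. If a further step of this class is in question, to get the barrier in the conductor-like model of toluene, add 1.0 kcal/mol to the one in the gas phase; the margin that goes with the estimate is 0.9 kcal/mol (so far does the span reach from its median); what the margin covers is the shift's spread among the counted steps, not a model's error; at 0.9 kcal/mol the margin is over half of the median's 1.0 kcal/mol: the rule says which way the barrier shifts rather than how far. With this step's own numbers the rule reads 9.0 kcal/mol plus 1.0 kcal/mol, or 10.0 kcal/mol; in the conductor-like model of toluene the calculation finds 9.7 kcal/mol, so that 0.3 kcal/mol lies between the two, inside the margin; the barrier in the gas phase, left as it is, lies 0.7 kcal/mol from the value computed in the conductor-like model of toluene.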